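In `N#CC[N:7]=[N+:1]=[N-:3].C[C:9]#[C:2]C#N>>C[c:9]1[n:3][n:1][n:7](CC#N)[c:2]1C#N`, a cyanomethyl group sits on N7 at one end of the azide, while N3 at the other end bears no substituent; the formal positive charge stands on the central N1 and the formal negative charge on N3. The alkyne carries a methyl group on C9 and a cyano group on C2, and C2-C9 is its triple bond. The step drawn here, read from left to right, is a 1,3-dipolar cycloaddition of an azide to an alkyne. Two bonds form between the two molecules: N7-C2 joins the substituted end of the azide to the carbon with the cyano group, and N3-C9 joins the unsubstituted end to the carbon with the methyl group. What is new in the product `C[c:9]1[n:3][n:1][n:7](CC#N)[c:2]1C#N` is a five-membered ring of C9, N3, N1, N7 and C2, with no formal charge on any atom. In this ring N7 bears the cyanomethyl group, C2 the cyano group, C9 the methyl group, and N3 no substituent. C2-C9, drawn triple in the alkyne, and N1-N3, drawn double in the azide, are both ring bonds there. In this class two molecules meet at the saddle point; its barriers here are measured from the separated molecules, at B3LYP-D3(BJ)/def2-SVP, gas phase, on that level's own geometries and harmonic frequencies. No vibration is ever at rest; what all of them keep at absolute zero is the zero-point energy, and its change enters the barrier. A correction of +0.7 kcal/mol leads from this step's barrier of 13.8 kcal/mol in electronic energy to 14.5 kcal/mol with zero-point energy. 177 steps of the class are counted: their median correction is +0.7 kcal/mol, and four of five run from +0.5 kcal/mol to +0.9 kcal/mol; this step's correction lies inside that range. Adding 0.7 kcal/mol to the electronic barrier of each of these steps gave the one with zero-point energy to within 0.2 kcal/mol in at least four cases in five: the margin to keep. On this step the rule predicts 14.5 kcal/mol, the calculation finds 14.5 kcal/mol, 0.0 kcal/mol away, inside the margin.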